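The bonds to be made and broken can be read off the drawn reaction, `CC(C)(C)O[C:8]1=[CH:3][C:9](=O)[C@H:7]1C>>CC(C)(C)O/[C:8](=[CH:7]\C)[CH:3]=[C:9]=O`. The reactant carries a four-membered ring. C9-C7 breaks, and it is the one bond lost; no bond forms between atoms that were apart. The other bonds of the ring stay in place and change their drawn order: C3-C8 drops to a single bond, C8-C7 rises to a double bond, and C9-C3 rises to a double bond. The tert-butoxy group stays on C8, the methyl group stays on C7, and the oxygen stays on C9. The step drawn here, read from left to right, is an electrocyclic ring opening of a cyclobutenone to a vinylketene.

Which number is the barrier of this step? What does it come to in each kind of energy, how far does it move from one level of theory to the next, and what does a continuum medium do to it? Where does the step end?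

Throughout, the level is ωB97M-V/def2-TZVP//B3LYP-D3(BJ)/def2-SVP in the gas phase and the energies are given in electronic energy, unless something else is named; a barrier is counted from the reactant at its lowest located minimum. The saddle point of the ring opening has a barrier in electronic energy above the reactant at its lowest located minimum at ωB97M-V/def2-TZVP//B3LYP-D3(BJ)/def2-SVP in the gas phase that comes to 28.4 kcal/mol. The vibrational terms enter next, and the calculation arrives at a barrier in electronic energy with zero-point energy above the reactant at its lowest located minimum at ωB97M-V/def2-TZVP//B3LYP-D3(BJ)/def2-SVP in the gas phase that comes to 26.5 kcal/mol. The next kind of energy brings a barrier in enthalpy above the reactant at its lowest located minimum at ωB97M-V/def2-TZVP//B3LYP-D3(BJ)/def2-SVP in the gas phase that comes to 26.6 kcal/mol.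

The free energy of activation is the difference in Gibbs free energy between the saddle point and the reactant, the quantity that transition state theory places in the exponent of the rate constant. Its first form here is a barrier in free energy (harmonic, 1 atm) above the reactant at its lowest located minimum at ωB97M-V/def2-TZVP//B3LYP-D3(BJ)/def2-SVP in the gas phase that comes to 26.3 kcal/mol. The treatment of the low modes stands beside it with a barrier in free energy (low modes after Grimme, 1 atm) above the reactant at its lowest located minimum at ωB97M-V/def2-TZVP//B3LYP-D3(BJ)/def2-SVP in the gas phase that comes to 26.3 kcal/mol. A change of standard state brings a barrier in free energy (harmonic, 1 M) above the reactant at its lowest located minimum at ωB97M-V/def2-TZVP//B3LYP-D3(BJ)/def2-SVP in the gas phase that comes to 26.3 kcal/mol.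

Now the structures are held fixed and the electronic method is exchanged. On the geometries optimised at B3LYP-D3(BJ)/def2-SVP, the saddle point's and those of the minima on both sides, the barrier in electronic energy above the reactant at its lowest located minimum in the gas phase comes to 24.5 kcal/mol at B3LYP-D3(BJ)/def2-SVP, 24.8 kcal/mol at B3LYP-D3(BJ)/6-31G(d), 28.2 kcal/mol at M06-2X/6-311+G(d,p), 27.9 kcal/mol at M06-2X/def2-TZVP and 28.4 kcal/mol at ωB97M-V/def2-TZVP.

A continuum medium enters last, first for one solvent and then for another. Going from the gas phase to the SMD (solvation model based on density) continuum model of toluene at B3LYP-D3(BJ)/def2-SVP, in electronic energy, raises the barrier, counted from the reactant at its lowest located minimum, by 1.8 kcal/mol. The second solvent comes next. Going from the gas phase to the SMD (solvation model based on density) continuum model of acetonitrile at B3LYP-D3(BJ)/def2-SVP, in electronic energy, raises the barrier, counted from the reactant at its lowest located minimum, by 2.7 kcal/mol.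

What remains is the end of the path. The step has a reaction energy of 5.9 kcal/mol in electronic energy between the minima at the two ends of the path at B3LYP-D3(BJ)/def2-SVP in the gas phase. The ring opening shows a reaction energy of 8.1 kcal/mol in electronic energy between the minima at the two ends of the path at ωB97M-V/def2-TZVP//B3LYP-D3(BJ)/def2-SVP in the gas phase.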